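`C[c:8]1[cH:4]o[c:1](O)[cH:3]1`

We start with the single change between the two structures: C8 bears a methyl group in `C[c:8]1[cH:4]o[c:1](O)[cH:3]1` and a hydrogen atom in `O[c:1]1o[cH:4][cH:8][cH:3]1`. Everything else is as before. Each reactant is a five-membered ring with one oxygen atom in it, and C1 holds the hydroxyl group. Let us draw the step for the methyl member, `C[c:8]1[cH:4]o[c:1](O)[cH:3]1>>C[C:8]1=[CH:3][C:1]2(O)O[CH:4]21`, and right under it the step for the hydrogen member, `O[c:1]1o[cH:4][cH:8][cH:3]1>>O[C:1]12O[CH:4]1[CH:8]=[CH:3]2`.

What has to happen? C1 and C4 both sit next to the ring oxygen, and C1-C4 forms across the ring. C1-C3 drops to a single bond, and C8-C4 drops to a single bond as well. C8-C3 rises to a double bond. The product holds a three-membered ring with the oxygen atom in it, joined to a four-membered carbon ring along the new bond.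

Where does the varied group sit relative to all this? C8 takes no part in the new bond. It is the direct neighbour of C4, one end of that bond, and it is an end of two bonds whose order changes. We are left with three questions. What does the methyl group do to the barrier? What does it do to C4 at the saddle point? Where does the step end in each case?

For the energies we fix a convention: unless something else is named, an energy here is an electronic energy at ωB97M-V/def2-TZVP on geometries from B3LYP-D3(BJ)/def2-SVP in the gas phase, and a barrier is counted from the minimum at the reactant end of the path. On the barrier the calculation finds that from the hydrogen member to the methyl member the barrier in electronic energy above the minimum at the reactant end of the path at ωB97M-V/def2-TZVP//B3LYP-D3(BJ)/def2-SVP in the gas phase goes down by 3.9 kcal/mol, from 92.9 kcal/mol to 89.0 kcal/mol.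

Now we look at each saddle point in turn. A word on terms: by bond order is meant the Wiberg bond order in the IAO basis, by charge the IAO charge, at B3LYP-D3(BJ)/def2-SVP. As for its place along the path, the transition state is central in both members. For the new bond and for C1, the two members are about the same in the share of its change in bond order that C1-C4 has made and the charge on C1, all at the transition state. The atom next to the varied group is C4. The methyl member shows a charge of -0.24 e on C4 at the transition state of the methyl member. The hydrogen member shows a charge of -0.22 e on C4 at the transition state of the hydrogen member.

That leaves the far end of the path, where the reaction energy in electronic energy between the minima at the two ends of the path at ωB97M-V/def2-TZVP//B3LYP-D3(BJ)/def2-SVP in the gas phase for the methyl member, 62.6 kcal/mol, is lower than that for the hydrogen member, 65.1 kcal/mol.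

We close with the barriers on the geometry's own footing. The methyl member has a barrier of 92.3 kcal/mol in electronic energy above the minimum at the reactant end of the path at B3LYP-D3(BJ)/def2-SVP in the gas phase for the methyl member. The hydrogen member has a barrier of 95.9 kcal/mol in electronic energy above the minimum at the reactant end of the path at B3LYP-D3(BJ)/def2-SVP in the gas phase for the hydrogen member.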